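`C=CC[N+:6](=[CH2:2])[O-:7].C[C:8]#[C:9]C=O`

Two bonds have to be made: C2-C8 forms and O7-C9 forms. No bond is broken outright. In the drawn structures C2-N6 drops to a single bond, and the triple bond C8-C9 is left as the double bond of the product. The partners are `C=CC[N+:6](=[CH2:2])[O-:7]`, in which N6 carries a formal positive charge, O7 a formal negative charge and C2 is a methylene end, and `C[C:8]#[C:9]C=O`, in which C8 bears a methyl group and C9 the aldehyde group. The product `C=CC[N:6]1[CH2:2][C:8](C)=[C:9](C=O)[O:7]1` holds a ring of five atoms made of N6, C2, C8, C9 and O7, with the allyl group still on N6. At the saddle point the reacting atoms form a ring of five atoms as well. How high is the barrier of this ring closure, and from which starting point is it counted? A convention comes before any energy: unless something else is named, an energy here is an electronic energy at ωB97M-V/def2-TZVP on geometries from B3LYP-D3(BJ)/def2-SVP in the gas phase, and a barrier is counted from the separated molecules. On that footing the calculation gives a barrier in electronic energy above the separated molecules at ωB97M-V/def2-TZVP//B3LYP-D3(BJ)/def2-SVP in the gas phase that comes to 10.4 kcal/mol. Is there a second starting point for two molecules that meet, and what does the climb amount to from there? For the same saddle point the computed result is a barrier in electronic energy above the complex of the two partners at ωB97M-V/def2-TZVP//B3LYP-D3(BJ)/def2-SVP in the gas phase that comes to 16.9 kcal/mol. How far apart do the two zeros lie at the level of the geometries themselves? There, counted from the complex of the two partners the barrier in electronic energy at B3LYP-D3(BJ)/def2-SVP in the gas phase is 9.1 kcal/mol higher than counted from the separated molecules. Keep basis-set superposition in mind: with a double-zeta basis, partners that sit close use each other's basis functions, so the complex and the saddle point both come out a few kcal/mol too low relative to the separated molecules. The next question is what other levels make of the same geometries. Set side by side, the barrier in electronic energy above the separated molecules in the gas phase, always with the saddle point and the minima on both sides as optimised at B3LYP-D3(BJ)/def2-SVP, comes to 3.0 kcal/mol at B3LYP-D3(BJ)/def2-SVP, 1.9 kcal/mol at B3LYP-D3(BJ)/6-31G(d), 11.3 kcal/mol at ωB97X-D/def2-TZVP and 10.4 kcal/mol at ωB97M-V/def2-TZVP. Against the geometry's own level the shift is stated directly: in electronic energy in the gas phase, the change from B3LYP-D3(BJ)/def2-SVP to ωB97X-D/def2-TZVP//B3LYP-D3(BJ)/def2-SVP raises the barrier, counted from the separated molecules, by 8.4 kcal/mol. What does a surrounding medium do to the barrier? For toluene in the one continuum model, going from the gas phase to a conductor-like polarizable continuum model of toluene at B3LYP-D3(BJ)/def2-SVP, in electronic energy, raises the barrier, counted from the separated molecules, by 1.2 kcal/mol. With the other model of the same solvent, going from the gas phase to the SMD (solvation model based on density) continuum model of toluene at B3LYP-D3(BJ)/def2-SVP, in electronic energy, raises the barrier, counted from the separated molecules, by 1.5 kcal/mol. For acetonitrile, going from the gas phase to a conductor-like polarizable continuum model of acetonitrile at B3LYP-D3(BJ)/def2-SVP, in electronic energy, raises the barrier, counted from the separated molecules, by 2.0 kcal/mol. Finally, going from the gas phase to the SMD (solvation model based on density) continuum model of acetonitrile at B3LYP-D3(BJ)/def2-SVP, in electronic energy, raises the barrier, counted from the separated molecules, by 1.4 kcal/mol.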